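`O=C1CC[N+:6](=[CH2:1])[N-:2]1.C1CC1[CH:3]=[CH2:7]>>O=C1CC[N:6]2[CH2:1][CH2:7][C@H:3](C3CC3)[N:2]12`

`O=C1CC[N+:6](=[CH2:1])[N-:2]1.C[CH:3]=[CH2:7]>>C[C@@H:3]1[N:2]2C(=O)CC[N:6]2[CH2:1][CH2:7]1`

Read from left to right, both reactions drawn here are of one class: each is a 1,3-dipolar cycloaddition of an azomethine imine to an alkene.

The azomethine imine is the same molecule in both reactions: a five-membered ring of two neighbouring nitrogens, a carbonyl carbon and two methylene carbons, with one further methylene group outside the ring on a nitrogen. N6 holds that outside carbon, C1, through a double bond and bears the plus charge; N2 bears the minus charge and stands next to the carbonyl. The partner in each case is a terminal alkene, with C7 as its methylene end and C3 as the carbon that carries the substituent. In the cyclopropyl member and the methyl member alike, C1-C7 forms and N2-C3 forms. C1-N6 drops to a single bond, C7-C3 drops to a single bond, and the charges on the two nitrogens are gone. The one change is the group on C3: a cyclopropyl ring in the cyclopropyl member, a methyl group in the methyl member. C3 gains a bond, so the group stands directly on a reacting atom. Each product is neutral, with two five-membered rings sharing the nitrogen-nitrogen bond and the carbonyl kept; the new ring carries the changed group.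

Both kinds of energy are computed on one set of geometries, optimised at B3LYP-D3(BJ)/def2-SVP, with the harmonic frequencies from there; for either member a barrier is the height above the separated molecules; every barrier below is computed at B3LYP-D3(BJ)/def2-SVP in the gas phase; which barrier is the lower is said only for gaps over 1.0 kcal/mol; to get the zero-point-corrected energy, the harmonic vibrations' zero-point energy is added to the electronic energy. The barriers in electronic energy are 2.2 kcal/mol for the cyclopropyl member and 3.5 kcal/mol for the methyl member; the gap is 1.3 kcal/mol, and the lower barrier is the cyclopropyl member's. In the zero-point-corrected energy the barrier is 3.9 kcal/mol for the cyclopropyl member and 5.3 kcal/mol for the methyl member: the cyclopropyl member has the lower barrier, by 1.4 kcal/mol. The barriers move by +1.7 kcal/mol for the cyclopropyl member and by +1.8 kcal/mol for the methyl member between electronic energy and the zero-point-corrected energy: the gap (the methyl member's barrier less the cyclopropyl member's) goes from +1.3 kcal/mol to +1.4 kcal/mol and so moves by 0.1 kcal/mol. For the 66 pairs counted in this class, which 96 reactions make up, by size, the median move is 1.6 kcal/mol for a barrier and 0.2 kcal/mol for a gap, and eight gaps of ten move by 0.4 kcal/mol or less; 42 of the pairs have a gap that is called in electronic energy: in the zero-point-corrected energy the order is kept in 42 of these, turned round in none and too close to call in none; the count takes in this pair too. Where a further pair of the class comes in, carry the gap over from electronic energy to the zero-point-corrected energy unchanged and allow 0.4 kcal/mol, which covers eight cases of ten; against a gap's 0.2 kcal/mol, a barrier's own median move is 1.6 kcal/mol: twice as much or more; how true the harmonic treatment is lies outside these numbers. This pair's gap moves by 0.1 kcal/mol, within the allowance of 0.4 kcal/mol; the order of the two holds, with the cyclopropyl member the lower in electronic energy as in the zero-point-corrected energy.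

How often such an estimate holds was counted on some computed cases of the class; for further cases it may hold less often.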